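A piperidine ring and a morpholine ring share one spiro carbon in `C(Nc1ccc(OC(F)(F)F)cc1)(N1CCC2(CC1)[CH2:2][N:3]([CH2:4]CO2)[C:1]([c:6]1c(F)cccc1F)=[O:5])=O`, molecule A. The piperidine nitrogen bears a urea whose outer nitrogen carries a phenyl ring with a para trifluoromethoxy group. The morpholine nitrogen, N3, is bonded to the carbonyl carbon C1, which holds the amide oxygen O5. Methylene C2 links N3 to the spiro carbon, and methylene C4 leads from N3 toward the ring oxygen. C6 of a phenyl ring is attached to C1, and fluorine occupies both ring positions beside C6. The source of both energies and geometries is the neural network potential OrbMol v2. C4 and C2 of molecule A trade places: C4 is on the side of O5 in the form it leaves, C2 in the form it reaches. A turn about C1-C6 of molecule A comes with the motion.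

An imidazole ring fused to a piperazine ring forms the core of `C1C(CCCC1)C[C@H:11]1c2n(C[CH2:9][N:10]1[C:7]([CH:8](C)C)=[O:12])cc(-c1ccccc1)n2`, molecule B, and a phenyl group sits on an imidazole carbon. The amide nitrogen N10 belongs to the piperazine ring and lies between methylene C9 and the stereogenic methine C11, which is bonded to an imidazole carbon and carries a cyclohexylmethyl group. The carbonyl carbon C7 holds O12 and the isopropyl methine C8. C11 and C9 of molecule B trade places: C11 is on the side of O12 in the form it leaves, C9 in the form it reaches. The group joined through C8-C7 of molecule B turns as well. In each the step is a rotation around the carbon-nitrogen bond in a tertiary amide.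

The same fused imidazole and piperazine rings recur in `N(C(=O)c1nc2[CH2:14][N:15]([C:13](=[O:17])[c:16]3n(ccc3)C)[CH2:18]Cn2c1)O`, molecule C, here with a hydroxamic acid group on the imidazole. N15 lies between methylene C14, which is attached to an imidazole carbon, and methylene C18, which leads through a second methylene to the imidazole nitrogen. The carbonyl carbon C13 holds O17 and C16 of a pyrrole ring, whose nitrogen carries a methyl group. C14 and C18 of molecule C trade places: C14 is on the side of O17 in the form it leaves, C18 in the form it reaches. A turn about C16-C13 of molecule C comes with the motion. These molecules differ in more than the groups beside the axis.

How do the barriers of these rotations rank? The potential imitates ωB97M-V in def2-TZVPD. C1-N3 of molecule A is 1.36 Å in the form it leaves, 1.43 Å at the saddle and 1.36 Å in the form it reaches. In the form it leaves C7-N10 of molecule B is 1.37 Å, at the transition state 1.44 Å, in the form it reaches 1.38 Å. C13-N15 of molecule C reads 1.45 Å at the saddle point, against 1.38 Å in the form it leaves and 1.37 Å in the form it reaches. Energies are gas-phase electronic energy, counted from the starting form. The computation shows a 21.7 kcal/mol barrier for molecule A. A single starting conformer stands behind each barrier. The end minus the start of molecule A is 0.4 kcal/mol, too little to call one the lower. A second profile carries a 16.3 kcal/mol barrier for molecule B. The step of molecule B ends 1.7 kcal/mol above its start. A third profile locates a saddle point 9.0 kcal/mol above the start for molecule C. End minus start of molecule C is 0.3 kcal/mol, too little to call one the lower. A single saddle point was found for each molecule, and others may exist. Across the series, the profiles stand in one sequence. The barriers rise in the order molecule C, molecule B, molecule A.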